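`Clc1[c:7](c2c(OC([C@H](OC)[C@H]2Cl)(C)C)c(C(=O)C)c1OC)[O-:5].[CH2:8]([Br:4])C=C`

Two bonds are our business this morning, O5-C8 and C8-Br4, and here is the reaction that carries their labels: `Clc1[c:7](c2c(OC([C@H](OC)[C@H]2Cl)(C)C)c(C(=O)C)c1OC)[O-:5].[CH2:8]([Br:4])C=C>>c1(c2OC(C)(C)[C@@H]([C@H](c2[c:7](c(c1OC)Cl)[O:5][CH2:8]C=C)Cl)OC)C(=O)C.[Br-:4]`. Reading the left side, we see that O5 bears the negative charge of the substrate and is bonded to C7, a carbon of its benzene ring. C8 is the methylene carbon of the allyl bromide, bonded to Br4. Reading the right side, we see O5 bonded to both C7 and C8, and Br4 stands alone as bromide. So O5-C8 forms and C8-Br4 breaks in the same step. The change drawn is an SN2 attack on an alkyl halide by an aryloxide.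

Now we put our questions on the board. How high is this step? Which kind of energy do we mean when we say that, and where do we count from? We take them one at a time.

We fix our terms now: barriers start from the separate molecules, as gas-phase electronic energy, where nothing else is named. The source of energies and geometries is the neural network potential OrbMol v2. For the saddle point of our step, the calculation shows a barrier of 6.3 kcal/mol, in electronic energy, above the isolated molecules. The path began from one initial conformer.

Next we leave bare electronic energy and turn to free energy, with low modes treated after Grimme. In that treatment each vibration's entropy lies between that of a harmonic oscillator and that of a free rotor, closer to the rotor the softer the vibration, while zero-point energy and enthalpy stay harmonic. On the scale of free energy (298 K and 1 atm, low modes treated after Grimme), the barrier counted from the separated molecules lies 13.2 kcal/mol above its value in electronic energy. Our step now carries a barrier of 19.5 kcal/mol, in free energy, above the separate molecules.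

Then comes the zero of the count. With two partners on the board, do we take the molecules apart, or the two held together on the reactant side? The electronic barrier is 11.2 kcal/mol higher from the two partners' complex than from the isolated molecules. For that second count we write down a barrier of 17.5 kcal/mol, in electronic energy, above the complex of the two partners. Beside it, in free energy, stands a barrier of 17.5 kcal/mol, in free energy, above the two partners' complex. The potential aims to copy ωB97M-V/def2-TZVPD.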